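`COc1ccccc1[S@@+:6]([CH2-:5])[CH2:7][CH3:9]`

Look at sulfur S6 in `COc1ccccc1[S@@+:6]([CH2-:5])[CH2:7][CH3:9]>>COc1ccccc1[S:6][CH3:5].[CH2:7]=[CH2:9]`, and you will find three groups on it: a methylene carbon C5, an ethyl group joined through C7, and a benzene ring with a methoxy group on the carbon next to the one bearing sulfur. The step drawn here, read from left to right, is an alpha',beta elimination of a free sulfonium ylide over five centres, the ylide carbon taking the beta hydrogen, giving an alkene and a sulfide.

What is the charge picture on the left? S6 carries the formal positive charge and C5, with its two hydrogens, the formal negative charge, directly bonded to each other. C7 is a methylene carbon between S6 and C9, and C9 is a methyl carbon, one of whose three hydrogens is H9. What do you find on the right? There are two molecules: the sulfide `COc1ccccc1[S:6][CH3:5]`, with C5 now a methyl carbon on S6, and the alkene `[CH2:7]=[CH2:9]`, made of C7 and C9, with no formal charge on either molecule. Which bonds change? H9 passes from C9 to C5: H9-C9 breaks and H9-C5 forms. C7-S6 breaks, and C9-C7 rises to a double bond.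

One level serves throughout, B3LYP-D3(BJ)/def2-SVP, and the energies are electronic; the structures are the gas-phase ones throughout, and a solvent model is laid on them in single-point calculations; each barrier stands above the reactant at its lowest located minimum. This step's barrier stands at 12.5 kcal/mol in the gas phase and at 13.7 kcal/mol in a conductor-like polarizable continuum model of acetonitrile; the shift with the change of medium is +1.2 kcal/mol. Taking the 62 counted steps of the class together, eight of ten shifts lie from +0.3 kcal/mol to +2.2 kcal/mol, around a median of +1.2 kcal/mol; this step is not one of the counted; it lies within that span. As for a further step of this class, add 1.2 kcal/mol to the value in the gas phase, and the result estimates that step's barrier in the conductor-like model of acetonitrile; the margin on that is 1.0 kcal/mol (so far does the span reach from its median); the margin takes up the spread of the shift: how near a continuum model comes to a real solvent is another matter; at 1.0 kcal/mol the margin is over half of the median's 1.2 kcal/mol: the rule says which way the barrier shifts rather than how far. For the step at hand, 12.5 kcal/mol plus 1.2 kcal/mol gives 13.7 kcal/mol, the very value computed in the conductor-like model of acetonitrile, to the tenth; without the 1.2 kcal/mol of the rule the gap is 1.2 kcal/mol. B3LYP-D3(BJ)/def2-SVP puts this step's gas-phase barrier too low: on the same geometries ωB97M-V/def2-TZVP gives 21.5 kcal/mol.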